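When this azide meets this alkyne, which way round can the new ring close, and what does the calculation say about each way?

Let us begin with the two drawings, because much can be read from them. In `C[N:6]=[N+:8]=[N-:5]` a methyl group sits on N6, while the middle nitrogen N8 and the end nitrogen N5 carry no group. In `N#Cc1cccc([C:1]#[CH:7])c1` the ring bearing the cyano group sits on C1, and C7 at the end of the triple bond carries a hydrogen.

Two new bonds must form, and the azide can meet the alkyne in two orientations. On the substituted carbon at substituted nitrogen path, N6 bonds to C1 and N5 bonds to C7. That gives `C[n:6]1[n:8][n:5][cH:7][c:1]1-c1cccc(C#N)c1`, with the methyl group and the aryl ring on neighbouring ring atoms. On the substituted carbon at terminal nitrogen path, N6 bonds to C7 and N5 bonds to C1. That gives `Cn1cc(-c2cccc(C#N)c2)nn1`, with the methyl group beside the ring hydrogen. Either product is a ring of five atoms.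

From the structures the forecaster expected two pulls in opposite directions. The forecaster mistook N5 for the more nucleophilic end, which in an azide is the substituted nitrogen, here N6. It reasoned that the aryl ring should polarise the triple bond, and it argued that C7 should be the more electrophilic end. The forecaster expected that this matching would favour N5 at C7 together with N6 at C1. The forecaster expected that the methyl group next to the aryl ring would count against that same orientation, and it judged that this penalty would be slight for so small an azide. The forecaster expected that the two barriers would nearly balance, and it judged that the substituted carbon at substituted nitrogen path would lie slightly below the other.

Unless something else is named, barriers are counted from the separated molecules and given in electronic energy, in the gas phase, at ωB97M-V/def2-TZVP//B3LYP-D3(BJ)/def2-SVP. The blind forecast that the two barriers would come out about the same holds: the barrier in electronic energy above the separated molecules at ωB97M-V/def2-TZVP//B3LYP-D3(BJ)/def2-SVP in the gas phase on the substituted carbon at terminal nitrogen path, 19.5 kcal/mol, and that on the substituted carbon at substituted nitrogen path, 18.7 kcal/mol, are about the same.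

As for the gap, the barrier in electronic energy above the separated molecules at ωB97M-V/def2-TZVP//B3LYP-D3(BJ)/def2-SVP in the gas phase of the substituted carbon at substituted nitrogen path and that of the substituted carbon at terminal nitrogen path lie 0.8 kcal/mol apart, which counts as about the same. On the two paths as rivals, the substituted carbon at substituted nitrogen path and the substituted carbon at terminal nitrogen path lie too close to name a winner.

Now let us look inside the two transition states, one question at a time. The bond orders are of Wiberg's kind, in the IAO basis and the charges are IAO charges, at B3LYP-D3(BJ)/def2-SVP.

Begin with the path that joins N6 to C1, where N6-C1 at the transition state of the substituted carbon at substituted nitrogen path, 2.23 Å, is longer than N5-C7, 2.12 Å. On the progress of these two bonds, N5-C7 and N6-C1 are about equally far along at the transition state of the substituted carbon at substituted nitrogen path.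

The other path joins N6 to C7, and there N5-C1 at the transition state of the substituted carbon at terminal nitrogen path, 2.28 Å, is longer than N6-C7, 2.13 Å. Its two bonds compare like this: N6-C7 and N5-C1 are about equally far along at the transition state of the substituted carbon at terminal nitrogen path.

Seen along each whole path, the transition state is early in both paths.

Next, look at the atoms themselves. At the end of the azide, the charge on N5 at the transition state of the substituted carbon at terminal nitrogen path, -0.16 e, and that at the transition state of the substituted carbon at substituted nitrogen path, -0.15 e, are about the same. On the alkyne side, the calculation places a charge of -0.02 e on C1 at the transition state of the substituted carbon at substituted nitrogen path, with a charge of -0.20 e on C7. The other path has a charge of -0.06 e on C1 at the transition state of the substituted carbon at terminal nitrogen path, with a charge of -0.18 e on C7.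

What about the two products at the end of the paths? The reaction energy in electronic energy between the separate, relaxed molecules of the two sides at ωB97M-V/def2-TZVP//B3LYP-D3(BJ)/def2-SVP in the gas phase on the substituted carbon at terminal nitrogen path, -77.1 kcal/mol, is lower than that on the substituted carbon at substituted nitrogen path, -74.2 kcal/mol.

One more pair of numbers remains for you to compare with the barriers above. The path joining N6 to C1 has a 13.1 kcal/mol barrier in electronic energy above the separated molecules at B3LYP-D3(BJ)/def2-SVP in the gas phase on the substituted carbon at substituted nitrogen path. The other path comes to a 14.1 kcal/mol barrier in electronic energy above the separated molecules at B3LYP-D3(BJ)/def2-SVP in the gas phase on the substituted carbon at terminal nitrogen path.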